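Bonds to make and break in `C[C:2]#[N+:3][N-:1]/[C:9](C)=[N:6]/c1ccccc1>>C[c:2]1[n:3][n:1][c:9](C)[n:6]1-c1ccccc1`: C2-N6 is the one drawn as forming, and no bond is drawn as breaking. The bonds around it are redrawn. C2-N3 is triple at the left and double in the ring. N1-C9 rises to a double bond. C9-N6 drops to a single bond. The product holds a five-membered ring with a phenyl group on N6 and methyl groups on C2 and C9.

As drawn, from left to right, this step is a ring closure of an N-imidoyl nitrile imine to a 4H-1,2,4-triazole.

Open questions for these notes. How high is the saddle point of this closure? Does that height change with the kind of energy quoted? From which minimum does the count start? And where does the step end up?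

Ground rules before any number: the level is ωB97M-V/def2-TZVP//B3LYP-D3(BJ)/def2-SVP in the gas phase and the energies are given in electronic energy, unless something else is named; a barrier is counted from the reactant at its lowest located minimum. The closure costs a 3.9 kcal/mol barrier in electronic energy above the reactant at its lowest located minimum at ωB97M-V/def2-TZVP//B3LYP-D3(BJ)/def2-SVP in the gas phase.

Now walk through the kinds of energy one at a time, starting from that bare electronic number. Zero-point energy comes in next, which gives a 3.4 kcal/mol barrier in electronic energy with zero-point energy above the reactant at its lowest located minimum at ωB97M-V/def2-TZVP//B3LYP-D3(BJ)/def2-SVP in the gas phase. Enthalpy is the next kind, with a 2.9 kcal/mol barrier in enthalpy above the reactant at its lowest located minimum at ωB97M-V/def2-TZVP//B3LYP-D3(BJ)/def2-SVP in the gas phase. Going from electronic energy to enthalpy at B3LYP-D3(BJ)/def2-SVP in the gas phase moves the barrier, counted from the reactant at its lowest located minimum, by 1.0 kcal/mol, which counts as about the same. The harmonic free energy comes to a 4.4 kcal/mol barrier in free energy (harmonic, 1 atm) above the reactant at its lowest located minimum at ωB97M-V/def2-TZVP//B3LYP-D3(BJ)/def2-SVP in the gas phase.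

Low modes after Grimme, for my own later reference: each vibration's entropy is placed between that of a harmonic oscillator and that of a free rotor, closer to the rotor the softer the vibration, while zero-point energy and enthalpy stay harmonic. Treated that way, the closure has a 4.0 kcal/mol barrier in free energy (low modes after Grimme, 1 atm) above the reactant at its lowest located minimum at ωB97M-V/def2-TZVP//B3LYP-D3(BJ)/def2-SVP in the gas phase.

The last switch is the standard state. The harmonic treatment there gives a 4.4 kcal/mol barrier in free energy (harmonic, 1 M) above the reactant at its lowest located minimum at ωB97M-V/def2-TZVP//B3LYP-D3(BJ)/def2-SVP in the gas phase. The low-mode treatment gives a 4.0 kcal/mol barrier in free energy (low modes after Grimme, 1 M) above the reactant at its lowest located minimum at ωB97M-V/def2-TZVP//B3LYP-D3(BJ)/def2-SVP in the gas phase.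

Now the zero of the count. This is one molecule closing on itself, so the reactant is a single species. The minimum at the reactant end of the path is a starting point of its own, and counted from there the calculation has a 3.9 kcal/mol barrier in electronic energy above the minimum at the reactant end of the path at ωB97M-V/def2-TZVP//B3LYP-D3(BJ)/def2-SVP in the gas phase.

Last question: where the step leads. The closure has a -59.3 kcal/mol reaction energy in electronic energy between the minima at the two ends of the path at ωB97M-V/def2-TZVP//B3LYP-D3(BJ)/def2-SVP in the gas phase. It also has a -52.0 kcal/mol reaction energy in electronic energy between the minima at the two ends of the path at B3LYP-D3(BJ)/def2-SVP in the gas phase.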